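In `Br[C:4](=[CH2:3])[CH:2]=[O:9]` the bromine sits on C4, which carries the terminal methylene C3 by a double bond and the aldehyde carbon C2 by a single bond; C2 is doubly bonded to O9. In `CCO[CH:5]=[CH2:6]` the ethoxy group sits on C5, and C6 is the unsubstituted methylene end of the double bond. The product `CCO[C@@H:5]1[O:9][CH:2]=[C:4](Br)[CH2:3][CH2:6]1` is a six-membered ring in which C5 is attached to two oxygen atoms, the ring oxygen O9 and the ethoxy oxygen. Reading the two sides against each other gives the changes. C3-C6 forms and O9-C5 forms. C3-C4, C2-O9 and C6-C5 each drop to a single bond, and C4-C2 rises to a double bond. At the saddle point the reacting atoms form a ring of six atoms, and its shape is endo. The saddle point and the minima on both sides were optimised at B3LYP-D3(BJ)/def2-SVP; every other level named below is a single point on those geometries. How high is the barrier at the geometry's own level, and what does each of the other levels make of it? One convention comes before any energy: unless something else is named, an energy here is an electronic energy at B3LYP-D3(BJ)/def2-SVP in the gas phase, and a barrier is counted from the separated molecules. For the geometry's own level the calculation gives a barrier of 7.4 kcal/mol in electronic energy above the separated molecules at B3LYP-D3(BJ)/def2-SVP in the gas phase, and the product side is described by a reaction energy in electronic energy between the separate, relaxed molecules of the two sides at B3LYP-D3(BJ)/def2-SVP in the gas phase that comes to -36.2 kcal/mol. What does the triple-zeta basis set give with the name of the functional kept? On those geometries the result is a barrier of 11.6 kcal/mol in electronic energy above the separated molecules at B3LYP-D3(BJ)/def2-TZVP//B3LYP-D3(BJ)/def2-SVP in the gas phase, and going from B3LYP-D3(BJ)/def2-SVP to B3LYP-D3(BJ)/def2-TZVP//B3LYP-D3(BJ)/def2-SVP, in electronic energy in the gas phase, raises the barrier, counted from the separated molecules, by 4.2 kcal/mol. Next in the series, on the same geometries, comes a barrier of 9.1 kcal/mol in electronic energy above the separated molecules at PBE0-D3(BJ)/def2-TZVP//B3LYP-D3(BJ)/def2-SVP in the gas phase; here going from B3LYP-D3(BJ)/def2-SVP to PBE0-D3(BJ)/def2-TZVP//B3LYP-D3(BJ)/def2-SVP, in electronic energy in the gas phase, raises the barrier, counted from the separated molecules, by 1.7 kcal/mol. A further level of the series shows a barrier of 10.0 kcal/mol in electronic energy above the separated molecules at M06-2X/6-31G(d)//B3LYP-D3(BJ)/def2-SVP in the gas phase, and going from B3LYP-D3(BJ)/def2-SVP to M06-2X/6-31G(d)//B3LYP-D3(BJ)/def2-SVP, in electronic energy in the gas phase, raises the barrier, counted from the separated molecules, by 2.6 kcal/mol. The remaining pair of levels shares one name and differs in basis set. With the split-valence set, going from B3LYP-D3(BJ)/def2-SVP to ωB97X-D/def2-SVP//B3LYP-D3(BJ)/def2-SVP, in electronic energy in the gas phase, raises the barrier, counted from the separated molecules, by 3.2 kcal/mol. With the triple-zeta set, going from B3LYP-D3(BJ)/def2-SVP to ωB97X-D/def2-TZVP//B3LYP-D3(BJ)/def2-SVP, in electronic energy in the gas phase, raises the barrier, counted from the separated molecules, by 7.2 kcal/mol.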